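I start with what is drawn. The first molecule is `C/[N+:6]([O-:3])=[CH:2]/c1ccccc1Cl`. C2 carries one hydrogen and an ortho-chlorophenyl ring. The chlorine sits on the ring carbon next to the one bonded to C2. N6 is double-bonded to C2, and it also carries a methyl group and O3. N6 has the formal positive charge and O3 the formal negative charge. So the reacting ends of this molecule are C2 and O3, with N6 between them. The second molecule is `FC(F)C[C:4]#[CH:1]`. C1 and C4 share a triple bond. C1 is the terminal carbon and carries a hydrogen. C4 carries a methylene group, and that methylene leads to a carbon with two fluorines. I will call this the difluoroethyl chain.

Now the fork. Each molecule offers two ends, and I can pair them in two ways. Each pairing makes two new bonds and closes a ring of five atoms: N6, O3, the two alkyne carbons and C2. I write out one pairing: `C/[N+:6]([O-:3])=[CH:2]/c1ccccc1Cl.FC(F)C[C:4]#[CH:1]>>C[N:6]1[O:3][C:4](CC(F)F)=[CH:1][C@@H:2]1c1ccccc1Cl`. Here C2-C1 forms and O3-C4 forms. The substituted carbon C4 ends up bonded to oxygen. I call this the substituted carbon at oxygen path. The other pairing is `C/[N+:6]([O-:3])=[CH:2]/c1ccccc1Cl.FC(F)C[C:4]#[CH:1]>>C[N:6]1[O:3][CH:1]=[C:4](CC(F)F)[C@H:2]1c1ccccc1Cl`. Here C2-C4 forms and O3-C1 forms. C4 ends up bonded to C2, and C1 ends up bonded to oxygen. I call this the substituted carbon at carbon path. In both, C2-N6 drops to a single bond. Both products keep a double bond between C1 and C4.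

What would one expect from these structures alone? The blind forecaster reasoned that bonding C1 to C2 would keep the difluoroethyl chain away from the aryl ring. It reasoned that bonding C4 to C2 would force the chain against that ring. The forecaster argued that the difluoromethyl end would pull density from C4. It reasoned that this would favour placing the oxygen on C4 and the carbon terminus on C1. The forecaster expected that the substituted carbon at oxygen path would have the lower barrier. It guessed a size for the gap between the two paths as well.

Energies are given in electronic energy at ωB97M-V/def2-TZVP//B3LYP-D3(BJ)/def2-SVP in the gas phase and a barrier is counted from the separated molecules, unless something else is named. Now the two barriers: the blind forecast that the substituted carbon at oxygen path would have the lower barrier holds: the barrier in electronic energy above the separated molecules at ωB97M-V/def2-TZVP//B3LYP-D3(BJ)/def2-SVP in the gas phase on the substituted carbon at carbon path, 14.4 kcal/mol, is higher than that on the substituted carbon at oxygen path, 11.4 kcal/mol. The blind forecast of 2.5 kcal/mol for the gap by which the substituted carbon at oxygen path would lie below the other, both barriers taken in electronic energy above the separated molecules at ωB97M-V/def2-TZVP//B3LYP-D3(BJ)/def2-SVP in the gas phase, came out 0.5 kcal/mol too small, which counts as a hit.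

I go to the saddle points, one path at a time. At each one the reacting atoms form a ring of five atoms. I begin with the path that puts C4 on oxygen. The optimised structure there has C2-C1 at 2.13 Å and O3-C4 at 2.13 Å at the transition state of the substituted carbon at oxygen path. Bond orders are Wiberg bond orders in the IAO basis, at B3LYP-D3(BJ)/def2-SVP. On average the two forming bonds stand at 33% of their change in bond order at the transition state of the substituted carbon at oxygen path.

Now I switch to the path that puts C4 on C2. Its saddle point has C2-C4 at 2.22 Å and O3-C1 at 2.01 Å at the transition state of the substituted carbon at carbon path. On average the two forming bonds stand at 34% of their change in bond order. At the transition state of the substituted carbon at carbon path, O3-C1 and C2-C4 are about equally far along.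

Both paths run on to their products. The reaction energy in electronic energy between the separate, relaxed molecules of the two sides at ωB97M-V/def2-TZVP//B3LYP-D3(BJ)/def2-SVP in the gas phase on the substituted carbon at carbon path, -48.2 kcal/mol, is higher than that on the substituted carbon at oxygen path, -50.8 kcal/mol.

Time to commit on the comparison. The substituted carbon at oxygen path is favoured over the substituted carbon at carbon path, of the paths computed, and the barrier in electronic energy above the separated molecules at ωB97M-V/def2-TZVP//B3LYP-D3(BJ)/def2-SVP in the gas phase of the substituted carbon at oxygen path lies 3.0 kcal/mol below that of the substituted carbon at carbon path.

What sets the two saddle points apart? I ask how far the bonds have come. The mean share of their change in bond order that the two forming bonds have made at the transition state of the substituted carbon at carbon path, 34%, and that at the transition state of the substituted carbon at oxygen path, 33%, are about the same. Next I ask how evenly the two bonds form in each. The synchronicity at the transition state of the substituted carbon at oxygen path, 0.89, is smaller than that at the transition state of the substituted carbon at carbon path, 0.99. I ask where the saddle points stand on their paths. The transition state is early in both paths. One comparison remains, of the barriers once more. The barrier in electronic energy above the separated molecules at B3LYP-D3(BJ)/def2-SVP in the gas phase on the substituted carbon at carbon path, 8.8 kcal/mol, is higher than that on the substituted carbon at oxygen path, 6.5 kcal/mol.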